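Three bonds have to be made or broken in `C[N+:9](C)([CH2-:8])[CH2:4][CH2:3]C1CC1>>C[N:9](C)[CH3:8].C1CC1[CH:3]=[CH2:4]`: H3-C8, H3-C3 and C4-N9. The step drawn here, read from left to right, is an alpha',beta elimination of a free ammonium ylide over five centres, the ylide carbon taking the beta hydrogen, giving an alkene and a tertiary amine. The reactant, `[CH2-:8][N+:9](C)(C)[CH2:4][CH2:3]C1CC1`, is one neutral molecule with two formal charges on neighbouring atoms: N9 holds the plus charge and C8, a methylene carbon bonded to N9, holds the minus charge. N9 also bears two methyl groups and C4, a methylene carbon that links N9 to C3. C3 bears H3, a second hydrogen and a cyclopropyl ring. In the step, H3-C8 forms, H3-C3 breaks, C4-N9 breaks, and C3-C4 rises to a double bond. Two neutral molecules come out: the amine `C[N:9](C)[CH3:8]`, whose N9 bears three methyl groups and no charge, C8 now being a methyl group with the former H3 on it, and the alkene `[CH2:4]=[CH:3]C1CC1`, with a methylene end at C4 and the cyclopropyl ring on C3. One level throughout, B3LYP-D3(BJ)/def2-SVP, geometries and harmonic frequencies included; 298.15 K, an ideal gas at 1 atm; in this class one molecule passes through the saddle point; each barrier is taken from the reactant at its lowest located minimum. A Gibbs free energy of activation adds to the electronic barrier the changes in zero-point energy, thermal enthalpy and, times minus the temperature, entropy. A correction of -2.1 kcal/mol leads from this step's barrier of 7.4 kcal/mol in electronic energy to 5.3 kcal/mol in free energy. A lone molecule gives up neither its translation nor much of its rotation on the way up, so the entropy term stays small: -0.1 kcal/mol. 35 of this class's steps give a median correction of -2.9 kcal/mol; their middle four fifths span -4.2 kcal/mol to -1.5 kcal/mol; the step told here lies inside that range. Taking 2.9 kcal/mol off the electronic barrier of each of these steps gave the one in free energy to within 1.4 kcal/mol in at least four cases in five: the margin to keep. Here: 4.5 kcal/mol with the median correction, 5.3 kcal/mol by the calculation: 0.8 kcal/mol apart, inside the margin. With the geometries unchanged, a better level, ωB97M-V/def2-TZVP, gives this step an electronic barrier of 16.8 kcal/mol.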